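Student: Looking at `[N-:7]=[N+:6]=[O:9].CCO[C:1](C)=[CH2:8]>>CCO[C@@:1]1(C)[N:7]=[N:6][O:9][CH2:8]1`, which bonds have to be made and broken, and how high is the barrier of this step?

Tutor: O9-C8 and N7-C1 are the two bonds to make. As drawn, from left to right, this step is a 1,3-dipolar cycloaddition of nitrous oxide to an alkene. Nitrous oxide, `[N-:7]=[N+:6]=[O:9]`, is a chain of three atoms: N7 at one end with a formal negative charge, N6 in the centre with a formal positive charge, and O9 at the other end. In the alkene, `[CH2:8]=[C:1](C)OCC`, C8 is the methylene end, and C1 bears a methyl group and an ethoxy group. No bond breaks outright: C8-C1 drops to a single bond, and O9-N6 drops to a single bond. The product, `CCO[C@:1]1(C)[CH2:8][O:9][N:6]=[N:7]1`, has a new five-membered ring and no formal charges. C1 now bears N7, C8, the methyl group and the ethoxy group, and C8 bears O9 and two hydrogens.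

Both barriers count from the separated molecules, at B3LYP-D3(BJ)/def2-SVP, with geometries and harmonic frequencies of that level, as ideal gases at 298.15 K and 1 atm each; in this class two molecules meet at the saddle point. Three terms lead from the electronic barrier to the free energy of activation: zero-point energy, thermal enthalpy, and minus the temperature times the entropy, each as a change. The correction of +11.6 kcal/mol carries this step's electronic barrier, 29.0 kcal/mol, to the barrier in free energy, 40.6 kcal/mol. Taken alone the entropy term amounts to +11.6 kcal/mol; joining two freely moving molecules into one unit at the saddle point trades translation and rotation for vibration. Four in five corrections among 284 counted steps of this class fall between +11.7 kcal/mol and +12.7 kcal/mol; the median is +12.1 kcal/mol; the step told here lies under that range. Once 12.1 kcal/mol was added, the electronic barrier came within the margin, 0.6 kcal/mol, of the barrier in free energy in at least four of five counted steps; estimate a further step likewise. This step's own sum, 41.1 kcal/mol, misses the computed 40.6 kcal/mol by 0.5 kcal/mol: inside the margin; the margin is the longer of that range's two sides from the median, so a step beyond the end nearer the median can still lie inside it.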